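In the step `C[N:8]([SiH3:3])[C:7](c1cccc(C(F)(F)F)c1)=[O:1]>>C/[N:8]=[C:7](\c1cccc(C(F)(F)F)c1)[O:1][SiH3:3]`, which bonds change, what stands at the reacting atoms, and how does this step stand within its class?

Si3-O1 forms and Si3-N8 breaks. The step drawn here, read from left to right, is a 1,3-shift of a silyl group from nitrogen to oxygen.

The reactant is a neutral amide. C7 is its carbonyl carbon, joined by a double bond to O1 and by a single bond to N8. N8 has three partners as drawn: C7, the carbon of a methyl group, and Si3; it bears no hydrogen. Si3 carries three hydrogens, with N8 as its fourth partner. O1 has C7 as its one partner on this side.

The product is a neutral silyl imidate with the same atoms as the reactant, which makes the two isomers. N8-C7 rises to a double bond, and C7-O1 drops to a single bond. O1 has two partners here, C7 and Si3, and the silyl group is attached through this oxygen. N8 has two partners, C7 and the methyl carbon. Si3 has four partners, three hydrogens and O1.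

The third substituent on C7 is a benzene ring, attached through one ring carbon. That ring bears a trifluoromethyl group in the meta position, with one ring carbon lying between the carbon attached to C7 and the carbon that holds the three fluorines' central carbon.

Each reaction energy is taken between the reactant and the product, each at its lowest located minimum; all energies are electronic energies in the gas phase; only the level of the energy changes: the geometries are those of B3LYP-D3(BJ)/def2-SVP. From B3LYP-D3(BJ)/def2-SVP to ωB97M-V/def2-TZVP this step's reaction energy goes from 4.7 kcal/mol to 3.1 kcal/mol; that is a shift of -1.6 kcal/mol. Within the class, over 198 counted steps, the same change of level shifts the reaction energy by -1.7 kcal/mol in the median, by -2.9 kcal/mol to -1.3 kcal/mol in eight of ten; this step is among those counted and lies inside that span. For a further step of this class, take 1.7 kcal/mol off its reaction energy at B3LYP-D3(BJ)/def2-SVP to estimate the one at ωB97M-V/def2-TZVP, usually to within 1.2 kcal/mol, as far as that span reaches from the median; it is the shift's spread that the margin measures: how near either level comes to the true value is another matter. Worked on this step, 4.7 kcal/mol less 1.7 kcal/mol makes 3.0 kcal/mol; at ωB97M-V/def2-TZVP the calculation gives 3.1 kcal/mol, a gap of 0.1 kcal/mol, inside the margin.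

How often such an estimate holds was counted on some computed cases of the class; for further cases it may hold less often.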